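What the forecaster had in front of it: the structures, the list of bonds that change, the level, the medium and what was asked. It had no number from the calculation. Here is the reaction as drawn, with the reacting atoms labelled:

`Cn1cc(Cc2[nH]c3ccccc3c2[CH:5]=[O:1])c2ccccc21.C1[N:7](/[CH:4]=[CH:6]\C)[C@@H](CC1)C(=O)[OH:8]>>c1cc2c(Cc3[nH]c4c(cccc4)c3[C@H:5]([OH:1])[C@H:6](/[CH:4]=[N+:7]3\CCC[C@H]3C(=O)[O-:8])C)cn(C)c2cc1`

The change drawn is an addition of a proline enamine to an aldehyde.

Reading the drawing: C5 is the aldehyde carbon of the substrate, attached to an indole ring, and O1 is its oxygen. A methylene links that indole to a second, N-methylated indole. In the propanal proline enamine, C6 carries the methyl group and C4 is bonded to N7, the nitrogen of the five-membered ring. O8 and H8 belong to the carboxylic acid on that ring. Between the two sides, C5-C6 forms, O1-H8 forms and H8-O8 breaks. C4-C6 becomes single, N7-C4 becomes double and C5-O1 turns into a single bond. The product has a formal plus charge on N7 and a formal minus charge on O8.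

The forecaster pictured a cyclic transition state with the acid passing H8 to O1. The forecaster reasoned that the aldehyde on the indole should behave like a vinylogous amide. It thought the carbonyl carbon would be a poor electrophile and addition would cost conjugation. The forecaster expected this to raise the barrier. The forecaster argued that the enamine and the acid should pull the other way. It reasoned that attractive contacts with the proline ring should offset much of the intrinsic barrier. The forecaster inferred one value for the barrier from that balance.

For the proton, the forecaster thought O1 would be weakly basic until substantial carbon-carbon bonding had formed. It reasoned that O1 should become alkoxide-like once C5 had pyramidalised. It expected H8-O8 to be clearly stretched, with H8 lying nearer O8 than O1. It guessed one length for each of these two bonds.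

Now the energies. The source of geometries and energies is the neural network potential OrbMol v2. Values are gas-phase electronic energy, measured from the separated molecules. For this step the computation yields a 7.6 kcal/mol barrier. The blind forecast of 7.0 kcal/mol for the barrier was 0.6 kcal/mol too low. For the balance between the two sides, the calculation gives a reaction energy of -3.0 kcal/mol, between the separate, relaxed molecules of the two sides. The barrier rests on one initial conformer.

On to the geometry of the saddle point. The Wiberg bond orders are those of GFN2-xTB. The carbon-carbon contact shows a C5-C6 separation of 2.06 Å at the saddle point, with a bond order of 0.39 for C5-C6. Around the reacting carbons, the optimised structure shows a bond order of 1.37 for C4-C6, a bond order of 1.42 for N7-C4 and a bond order of 1.30 for C5-O1.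

Now the proton, beginning on the acid side. The reactant has H8-O8 measuring 0.99 Å in the path's first minimum. The saddle point has H8-O8 measuring 1.28 Å at the saddle, with a bond order of 0.33 for H8-O8. The guess of 1.12 Å for H8-O8 was 0.16 Å too short.

Then the oxygen of the aldehyde. The product has an O1-H8 separation of 0.99 Å at the path's end. The saddle point has O1-H8 measuring 1.14 Å at the saddle, with a bond order of 0.51 for O1-H8. The guess of 1.34 Å for O1-H8 ended up 0.20 Å too long. The potential was fitted to ωB97M-V/def2-TZVPD. A shift fitted to DFT on related steps lowered the energy of the saddle point by three tenths of a kcal/mol. The electronic energies hold no zero-point energy, and a hydrogen moves in this step.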